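What is the barrier of this step, and what do I allow for on the next step of its kind?

Start with the drawing: `C[C@]1([Si](C)(C)C)C[C@H:2]2[CH:9]=[N:8][C@@H:6]1[N:1]=[N:5]2>>C[C@]1([Si](C)(C)C)C[CH:2]=[CH:9][N:8]=[CH:6]1.[N:5]#[N:1]`. As drawn, from left to right, this step is a retro-Diels-Alder loss of dinitrogen from the bicyclic adduct of an azine and an alkene.

Look at what sits at the reacting atoms. C6 bears one hydrogen and is bonded to N1, N8 and a quaternary carbon carrying a methyl group and a trimethylsilyl group. C2 bears one hydrogen and is bonded to N5, C9 and a ring methylene, and that methylene is joined to the quaternary carbon. The reactant is a bicycle with C2 and C6 as its bridgeheads. Three two-atom bridges join them: N5 and N1 with a double bond between them, C9 and N8 with a double bond between them, and the methylene with the quaternary carbon.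

In this step C2-N5 breaks and N1-C6 breaks. N5 and N1 leave as dinitrogen, joined by a triple bond. The product left behind is a six-membered ring with N8 as its one nitrogen: C2-C9 rises to a double bond, C6-N8 rises to a double bond, and N8-C9 drops to a single bond.

Electronic energies in the gas phase, barriers from the reactant at its lowest located minimum; both levels on geometries from B3LYP-D3(BJ)/def2-SVP. At B3LYP/def2-SVP this step's barrier is 6.7 kcal/mol, at B3LYP-D3(BJ)/def2-SVP 6.9 kcal/mol: a move by +0.2 kcal/mol. That move has a median of +0.3 kcal/mol in its class (376 steps computed alike) and runs from +0.1 kcal/mol to +0.6 kcal/mol in eight of ten: this step lies inside that span. In the median the class hardly moves, by +0.3 kcal/mol: what matters is the allowance; for a next step of this class computed alike, add the class's median to its barrier at B3LYP/def2-SVP and allow 0.3 kcal/mol either way for the barrier at B3LYP-D3(BJ)/def2-SVP: it held in eight of ten or more of these steps. If nothing is added, this step's barrier at B3LYP/def2-SVP is 0.2 kcal/mol off the one at B3LYP-D3(BJ)/def2-SVP; adding the median gives 7.0 kcal/mol and leaves 0.1 kcal/mol: within the allowance. This step is one of the 376 steps counted.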